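Start with what sits where in the drawing: `Clc1ccc(/[CH:1]=[S+:7]/[O-:4])cc1.c1coc([C:3]#[CH:2])n1>>Clc1ccc([C@@H:1]2[S:7][O:4][CH:2]=[C:3]2c2ncco2)cc1`. On the left, C1 carries the chlorophenyl ring and one hydrogen, and it is doubly bonded to S7. S7 carries O4, with a formal plus charge on sulfur and a formal minus charge on oxygen. In the alkyne, C2 is the end carbon and bears just a hydrogen. Its neighbour C3 carries the oxazole ring, attached through the ring carbon that lies between oxygen and nitrogen. On the right, C1, S7, O4, C2 and C3 make up one ring. To get there, C1-C3 forms and O4-C2 forms, so the chlorophenyl carbon ends up joined to the oxazole-bearing carbon. C1-S7 drops to a single bond, and C2 and C3 end up joined by a double bond inside the ring. At the transition state the reacting atoms form a ring of five atoms.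

The step drawn here, read from left to right, is a 1,3-dipolar cycloaddition of a sulfine (a thiocarbonyl oxide) to an alkyne.

A chemist would want to know what this costs. The forecaster reasoned that conjugation with the chlorophenyl ring would make it costly to bend C1 out of line. It also expected the straight alkyne to pay for bending toward the alkene of the product. The forecaster argued that the short pi bonds of an alkyne should make for a higher barrier than an alkene gives. On the energy of the whole step, the forecaster reasoned that two sigma bonds would replace two pi bonds. It expected the new alkene to gain conjugation with the oxazole. The forecaster thought that the weak sulfur-oxygen single bond in the ring should hold back the energy released. It concluded that the step should clearly run downhill.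

Now for the calculation. The level is ωB97M-V/def2-TZVP//B3LYP-D3(BJ)/def2-SVP in the gas phase and the energies are given in electronic energy, unless something else is named; a barrier is counted from the separated molecules. For the climb to the saddle point, the calculation gives a barrier of 16.3 kcal/mol in electronic energy above the separated molecules at ωB97M-V/def2-TZVP//B3LYP-D3(BJ)/def2-SVP in the gas phase. The blind forecast of 17.0 kcal/mol for the barrier in electronic energy above the separated molecules at ωB97M-V/def2-TZVP//B3LYP-D3(BJ)/def2-SVP in the gas phase lies 0.7 kcal/mol over the calculated value and counts as a hit.

How does that figure look across the other levels on hand? On the geometries optimised at B3LYP-D3(BJ)/def2-SVP, the saddle point's and those of the minima on both sides, the barrier in electronic energy above the separated molecules in the gas phase comes to 5.4 kcal/mol at B3LYP-D3(BJ)/def2-SVP, 17.2 kcal/mol at M06-2X/def2-TZVP, 13.1 kcal/mol at PBE0-D3(BJ)/def2-TZVP, 12.8 kcal/mol at ωB97X-D/6-311+G(d,p) and 16.3 kcal/mol at ωB97M-V/def2-TZVP. Taking the shifts one by one, in electronic energy in the gas phase, the change from B3LYP-D3(BJ)/def2-SVP to M06-2X/def2-TZVP//B3LYP-D3(BJ)/def2-SVP raises the barrier, counted from the separated molecules, by 11.8 kcal/mol. In electronic energy in the gas phase, the change from B3LYP-D3(BJ)/def2-SVP to PBE0-D3(BJ)/def2-TZVP//B3LYP-D3(BJ)/def2-SVP raises the barrier, counted from the separated molecules, by 7.7 kcal/mol. For the third comparison, in electronic energy in the gas phase, the change from B3LYP-D3(BJ)/def2-SVP to ωB97X-D/6-311+G(d,p)//B3LYP-D3(BJ)/def2-SVP raises the barrier, counted from the separated molecules, by 7.4 kcal/mol.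

That leaves the product. The step ends at a reaction energy of -50.9 kcal/mol in electronic energy between the minima at the two ends of the path at ωB97M-V/def2-TZVP//B3LYP-D3(BJ)/def2-SVP in the gas phase. Next comes a reaction energy of -58.2 kcal/mol in electronic energy between the minima at the two ends of the path at B3LYP-D3(BJ)/def2-SVP in the gas phase. The calculation also has a reaction energy of -58.5 kcal/mol in electronic energy between the separate, relaxed molecules of the two sides at ωB97M-V/def2-TZVP//B3LYP-D3(BJ)/def2-SVP in the gas phase. The blind forecast of -40.0 kcal/mol for the reaction energy in electronic energy between the separate, relaxed molecules of the two sides at ωB97M-V/def2-TZVP//B3LYP-D3(BJ)/def2-SVP in the gas phase lies 18.5 kcal/mol over the calculated value.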